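Bonds to track in `Cl[C:5]1=[CH:2][C@@H:9]2[CH:1]=[CH:3][C@H:4]1[CH2:8][CH2:7]2>>Cl[c:5]1[cH:2][cH:9][cH:1][cH:3][cH:4]1.[CH2:8]=[CH2:7]`: C9-C7 and C4-C8 break, and C8-C7 rises to a double bond. The step drawn here, read from left to right, is a retro-Diels-Alder loss of an alkene from a bicyclooctadiene to an arene.

Now the reactant, `Cl[C:5]1=[CH:2][C@@H:9]2[CH:1]=[CH:3][C@H:4]1[CH2:8][CH2:7]2`, atom by atom. It is a bicycle with two bridgehead carbons, C9 and C4, each carrying one hydrogen. Three bridges of two carbons run between them: C2 and C5, joined by a double bond; C1 and C3, also joined by a double bond; and C7 and C8, two methylene carbons joined by a single bond. Any two bridges make a six-membered ring with the bridgeheads, which gives three such rings in the skeleton. To keep the connections straight: C9 is bonded to C2, C1 and C7, and C4 is bonded to C5, C3 and C8. Both bridgeheads are drawn as stereocentres, and neither is one in the products.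

Two molecules come out. One is chlorobenzene, `Cl[c:5]1[cH:2][cH:9][cH:1][cH:3][cH:4]1`, with the ring running C5, C2, C9, C1, C3, C4 and back to C5. The other is ethylene, `[CH2:8]=[CH2:7]`, built from C8 and C7.

Going round the ring that survives: C9-C2, C9-C1, C5-C4 and C4-C3 are single as drawn in the reactant, and each gains double-bond character. C2-C5 and C3-C1 are the two double bonds as drawn, and they end up as ring bonds of the arene, where all six ring bonds are drawn alike. No bond forms between atoms that start out unconnected, and no hydrogen moves: every carbon keeps the hydrogens it began with.

Next, what sits on the reacting atoms. The one group other than hydrogen is a chlorine, on C5. C5 is bonded directly to the bridgehead C4, which puts the chlorine-bearing carbon next to the C4-C8 end. At the C9-C7 end, the neighbours C2 and C1 carry one hydrogen each. C3 also carries one hydrogen. C7 and C8 carry two hydrogens each and no other group, which makes the departing ethylene unsubstituted. The chlorine stays on C5 in the arene.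

How far a bond has come means the share that it has made of its change in Wiberg bond order between the path's two ends; energies are electronic, at B3LYP-D3(BJ)/def2-SVP, in the gas phase, counted from the minimum at the reactant end of the path. This step's barrier is 29.3 kcal/mol and its reaction energy -6.8 kcal/mol. At the saddle point C9-C7 measures 2.11 Å (bond order 0.47) and C4-C8 measures 2.09 Å (bond order 0.48). 50%: so far, on the mean, the two breaking bonds have come at the saddle point; over 43 steps of the class, computed alike, the median is 50%, and the middle eight tenths run from 49% to 50%: this step lies at the upper edge of that span, within a point of its end. Of these steps the half with a reaction energy of -10.3 kcal/mol or under has its saddle points at a median of 49%, the other half at 50%: within a point of each other: in this class the two halves do not part; this step is of the less downhill half. The 87 classes computed alike, cut in three by their median reaction energies: in the most downhill third (-107.9 kcal/mol to -31.5 kcal/mol) the classes' saddle points lie at a median of 27%, in the middle third at 39%, in the third at the uphill end (-9.5 kcal/mol to +39.7 kcal/mol) at 51%; this step's class, at -10.3 kcal/mol, is of the middle third; for related steps textbooks know this direction, the more downhill the earlier the saddle point, as the Hammond postulate. Eight of ten or more of the steps of this step's class keep within one point of its median; allow for as much on a next step of the class.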